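Question: what does "the barrier" mean for the rearrangement `CCC[C:6]([O:5][CH2:8][CH:9]=[CH2:2])=[CH2:4]>>CCC[C:6](=[O:5])[CH2:4][CH2:2][CH:9]=[CH2:8]`, and how does its value depend on the kind of energy and on the level of theory?

As drawn, the reactant `[CH2:2]=[CH:9][CH2:8][O:5][C:6](=[CH2:4])CCC` has an oxygen atom, O5, between two unsaturated fragments. C6 carries a propyl group and a terminal methylene, C4. C8 is a methylene joined to C9, and C2 is the other terminal methylene. C4-C2 forms. O5-C8 breaks. C6-O5 rises to a double bond, and so does C8-C9. C4-C6 drops to a single bond, and so does C9-C2. At the transition state the reacting atoms form a ring of six atoms in a chair shape, and the product is `C=CCCC(=O)CCC`.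

The forecaster reasoned that the propyl group on C6 would give some support to positive character developing there. It saw no strong polar group and no solvent to help, so it expected the barrier of an unassisted aliphatic case. The forecaster argued that a ketone carbonyl replacing the enol ether would be a thermodynamic gain, and it expected the product to lie below the reactant.

The convention comes before any energy: what follows is electronic energy at ωB97M-V/def2-TZVP on geometries from B3LYP-D3(BJ)/def2-SVP in the gas phase wherever nothing else is named, with each barrier counted from the reactant at its lowest located minimum. For this saddle point the calculation finds a barrier in electronic energy above the reactant at its lowest located minimum at ωB97M-V/def2-TZVP//B3LYP-D3(BJ)/def2-SVP in the gas phase that comes to 32.1 kcal/mol. On the height of the climb, the blind forecast of 28.0 kcal/mol for the barrier in electronic energy above the reactant at its lowest located minimum at ωB97M-V/def2-TZVP//B3LYP-D3(BJ)/def2-SVP in the gas phase was 4.1 kcal/mol too low. The blind forecast of -18.0 kcal/mol for the reaction energy in electronic energy between the separate, relaxed molecules of the two sides at ωB97M-V/def2-TZVP//B3LYP-D3(BJ)/def2-SVP in the gas phase was 2.3 kcal/mol too high.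

Now the kind of energy. With vibrations included, going from electronic energy to electronic energy with zero-point energy at B3LYP-D3(BJ)/def2-SVP in the gas phase lowers the barrier, counted from the reactant at its lowest located minimum, by 1.1 kcal/mol. As for the enthalpy, going from electronic energy to enthalpy at B3LYP-D3(BJ)/def2-SVP in the gas phase lowers the barrier, counted from the reactant at its lowest located minimum, by 1.6 kcal/mol. Next comes a barrier in free energy (harmonic, 1 atm) above the reactant at its lowest located minimum at ωB97M-V/def2-TZVP//B3LYP-D3(BJ)/def2-SVP in the gas phase that comes to 32.0 kcal/mol. With the low modes treated differently, the result is a barrier in free energy (low modes after Grimme, 1 atm) above the reactant at its lowest located minimum at ωB97M-V/def2-TZVP//B3LYP-D3(BJ)/def2-SVP in the gas phase that comes to 31.8 kcal/mol. The standard state of a free energy for dissolved species is a fixed reference concentration in place of a reference pressure. With that state the step shows a barrier in free energy (low modes after Grimme, 1 M) above the reactant at its lowest located minimum at ωB97M-V/def2-TZVP//B3LYP-D3(BJ)/def2-SVP in the gas phase that comes to 31.8 kcal/mol.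

Finally the level of theory, on unchanged geometries: the barrier in electronic energy above the reactant at its lowest located minimum in the gas phase, always with the saddle point and the minima on both sides as optimised at B3LYP-D3(BJ)/def2-SVP, comes to 27.0 kcal/mol at B3LYP-D3(BJ)/def2-SVP, 26.1 kcal/mol at B3LYP-D3(BJ)/def2-TZVP, 32.6 kcal/mol at M06-2X/def2-TZVP, 28.4 kcal/mol at PBE0-D3(BJ)/def2-TZVP and 32.1 kcal/mol at ωB97M-V/def2-TZVP.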